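The step as drawn is `C[C@@H:4]1[CH:1]=[C:6](Br)[CH2:3][C:7]1=[O:8]>>C/[CH:4]=[CH:1]\[C:6](Br)=[CH2:3].[C-:7]#[O+:8]`.

The step drawn here, read from left to right, is a cheletropic loss of carbon monoxide from a cyclic ketone to a diene.

What sits at the reacting atoms? The ketone `C[C@@H:4]1[CH:1]=[C:6](Br)[CH2:3][C:7]1=[O:8]` is a five-membered ring. Its carbonyl carbon C7, double-bonded to O8, is bonded on one side to C4 and on the other to C3. C4 carries a methyl group and one hydrogen and is a stereocentre as drawn, while C3 is a methylene. Bromine stands on C6, and a double bond joins C6 to C1.

What stands on the product side? The open-chain diene `C=C(Br)/C=C\C` is one molecule, and carbon monoxide `[C-:7]#[O+:8]`, made up of C7 and O8, is the other.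

Which bonds are gone? Two bonds break: C4-C7 and C3-C7.

Which bonds are new? No two atoms that were apart become bonded. C4-C1 rises to a double bond, drawn with the methyl group and C6 cis, and C6-C3 rises to a double bond. C1-C6 drops to a single bond. C7-O8, double in the ketone, is triple in carbon monoxide.

Geometries, harmonic frequencies and energies are all computed at B3LYP-D3(BJ)/def2-SVP in the gas phase; for both reaction energies the reactant side's energy is taken off the product side's: a difference between the separate, relaxed molecules of the two sides; in this class one molecule becomes two; each species counts as an ideal gas at 1 atm, 298.15 K. A correction of -15.3 kcal/mol leads from this step's reaction energy of 30.4 kcal/mol in electronic energy to 15.1 kcal/mol in free energy. -12.5 kcal/mol is the entropy term by itself: splitting one molecule into two trades vibration for translation and rotation; the remaining -2.8 kcal/mol of the correction comes from zero-point energy and thermal enthalpy. Over 8,144 computed steps of every class in which one molecule becomes two (up to 24 non-hydrogen atoms), around a median of -15.1 kcal/mol, four in five of the corrections lie from -17.1 kcal/mol to -13.3 kcal/mol; where no class is known, take 15.1 kcal/mol off the electronic reaction energy and keep a margin of 2.0 kcal/mol. The margin is too narrow for some kinds of splitting, though, which take off about 18 kcal/mol. In this class by itself 454 steps are counted: a median correction of -14.8 kcal/mol, with four in five from -15.3 kcal/mol to -14.1 kcal/mol; this step lies at the lower end of that range. For a further step of the class: take 14.8 kcal/mol off its electronic reaction energy to obtain the one in free energy; margin 0.7 kcal/mol, that range's farthest reach from its median; neither margin says how accurate a reaction energy is at this level: each measures the spread of the correction. Here the rule by the count of molecules yields 15.3 kcal/mol and the calculation 15.1 kcal/mol: a gap of 0.2 kcal/mol, inside that rule's margin of 2.0 kcal/mol. With the class known, 30.4 kcal/mol less 14.8 kcal/mol comes to 15.6 kcal/mol, which leaves 0.5 kcal/mol to the computed 15.1 kcal/mol, inside the class's margin of 0.7 kcal/mol; on this step the rule by the count of molecules is the closer of the two. This step's electronic reaction energy is better taken from ωB97M-V/def2-TZVP, which on the same geometries gives +25.5 kcal/mol.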